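What could the forecaster see, and what not? The structures and the list of changing bonds lay open to it. Every number of the calculation stayed hidden from it. The step as drawn is `COC(=O)[N:1]=[N+:4]=[N-:7].CCOC[C:2]#[CH:6]>>CCOC[c:2]1[n:1](C(=O)OC)[n:4][n:7][cH:6]1`. As drawn, from left to right, this step is a 1,3-dipolar cycloaddition of an azide to an alkyne. Partner A is `COC(=O)[N:1]=[N+:4]=[N-:7]`, which bears N1, N4 and N7, and partner B is `[CH:6]#[C:2]COCC`, which bears C2 and C6.

Read off the drawing, N1 carries the ester group and C2 carries the ethoxymethyl group. C6 bears a hydrogen, and N7 is the free end of the azide. The two new bonds are N1-C2 and N7-C6, and a ring of five atoms closes.

What could be argued from the structures alone? The forecaster reasoned that the ester group would pull electron density out of the azide and turn it into the electron acceptor toward the alkyne. It expected the largest acceptor coefficient on N1 and the largest donor coefficient on C6, but it was mistaken about N1: in an azide the free end, here N7, has the larger acceptor coefficient. From that mistaken premise the forecaster concluded that joining N1 to C2 would be the less matched pairing, with the ester and ethoxymethyl groups side by side. It expected a barrier somewhat above that of the complementary pairing. The forecaster reasoned that this barrier would come from the cost of bending both partners plus an entropic penalty for bringing two molecules together. The forecaster argued that the supposed mismatch would make the transition state noticeably asynchronous. It expected N7-C6 to be the shorter forming bond and N1-C2 the longer one. The fragments should be only partly bent, and the forecaster judged that the transition state would stand at a central position along the path.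

Each of these claims needs its own number, and the height of the pass comes first. The terms are these: the setting, unless another is named: free energy (low modes after Grimme, 1 M), ωB97M-V/def2-TZVP//B3LYP-D3(BJ)/def2-SVP, the gas phase, with a barrier measured from the separated molecules. A first answer is a barrier of 13.5 kcal/mol at B3LYP-D3(BJ)/def2-SVP in the gas phase, in electronic energy, above the separated molecules. The climb in the setting named above comes out as a barrier of 32.6 kcal/mol at ωB97M-V/def2-TZVP//B3LYP-D3(BJ)/def2-SVP in the gas phase, in free energy (low modes after Grimme, 1 M), above the separated molecules. The blind forecast of 28.0 kcal/mol for the barrier in free energy (low modes after Grimme, 1 M) above the separated molecules at ωB97M-V/def2-TZVP//B3LYP-D3(BJ)/def2-SVP in the gas phase was 4.6 kcal/mol too low.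

What does it cost to bend the partners? The electronic distortion energy of partner A at B3LYP-D3(BJ)/def2-SVP in the gas phase, 21.4 kcal/mol, is larger than that of partner B, 8.3 kcal/mol. Against this stands an electronic interaction energy of -16.1 kcal/mol between the two distorted partners at the transition state at B3LYP-D3(BJ)/def2-SVP in the gas phase. And what waits at the far end of the path? The step ends with a reaction energy of -49.2 kcal/mol at ωB97M-V/def2-TZVP//B3LYP-D3(BJ)/def2-SVP in the gas phase, in free energy (low modes after Grimme, 1 M), between the separate, relaxed molecules of the two sides. Does anything lie between the two ends? The path runs in one stage.

Next, the geometry of the saddle point, one forming bond at a time. The optimised structure has an N1-C2 distance of 2.25 Å at the transition state. The forecast of 2.28 Å for N1-C2 was 0.03 Å too long, which counts as a hit. For the other new bond, the structure has an N7-C6 distance of 2.12 Å. The forecast of 2.15 Å for N7-C6 was 0.03 Å too long, which counts as a hit. For scale, the calculation sets beside these an N1-C2 distance of 1.38 Å at the product end of the path and an N7-C6 distance of 1.37 Å.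

Distances alone leave open how far the bonding itself has come, so a second measure is needed. By bond order is meant the Wiberg bond order in the IAO basis, by charge the IAO charge, at B3LYP-D3(BJ)/def2-SVP. The saddle point has N1-C2 with a bond order of 0.23 at the transition state and N7-C6 with a bond order of 0.33. What of the bonds inside the partners? Here the calculation gives N1-N4 with a bond order of 1.37, N4-N7 with a bond order of 2.16 and C2-C6 with a bond order of 2.53.

Has charge moved between the two molecules on the way up? Partner A has taken up 0.09 e of charge at the transition state, and partner B has given up 0.09 e of charge at the transition state. The calculation also assigns a synchronicity of 0.87 at the transition state.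

One question remains: where on the path does the saddle point stand? N1-C2 stands at 19% of its change in bond order at the transition state, and N7-C6 stands at 25% of its change in bond order. On average the two forming bonds stand at 22% of their change in bond order. The blind forecast that the transition state would be central does not hold: the saddle point is early.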